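The forecaster thought first of a ring closure: a three-atom unit adding across a carbon-carbon double bond. I retell that reasoning before I let any number in.

I start with what is drawn. Partner A is `[CH2-:5]/[N+:8](C)=[CH:4]\C#N`, which bears C4, C5 and N8, and partner B is `[CH2:3]=[CH:9]C(=O)C(F)(F)F`, which bears C3 and C9. In partner A the positively charged N8 stands between two carbons. C5 is a bare methylene end with the formal negative charge. C4 bears the cyano group. In partner B the terminal methylene is C3, and C9 is the carbon next to the carbonyl group, which in turn bears the trifluoromethyl group. C4-C9 forms and C5-C3 forms. The product `CN1CC[C@@H](C(=O)C(F)(F)F)[C@@H]1C#N` is a five-membered ring with one nitrogen in it.

Now the reasoning. The forecaster reasoned that the cyano group pulls charge toward itself, so that the nucleophilic character of the ylide should gather on C5. It reasoned that the trifluoromethyl ketone is a powerful acceptor, and that C3 should be the electrophilic site. The forecaster expected C5-C3 to be the closer contact at the saddle point, and it expected C4-C9 to be only weakly engaged there. The gap between the two distances was expected to be wide. The barrier from the complex should come out low, the forecaster argued, because the alkene is strongly activated and the single cyano group should steady the ylide only a little. The forecaster concluded that the saddle point should sit early, with both new bonds expected to be long still and the ring unclosed.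

That is the forecast. I turn to the optimised saddle point, which is endo, with the ketone's carbonyl group s-cis to the reacting C3-C9 double bond.

I take the geometry bond by bond. For the bond between the two substituted carbons the calculation finds a C4-C9 distance of 2.77 Å at the transition state. The forecast of 2.75 Å for C4-C9 was 0.02 Å too short, which counts as a hit. I commit to that and move on. The bond between the two methylene ends shows a C5-C3 distance of 2.37 Å. On this second length, the forecast of 2.20 Å for C5-C3 was 0.17 Å too short. Where do these distances end up? The ring, once closed, has a C4-C9 distance of 1.60 Å at the product end of the path and a C5-C3 distance of 1.55 Å.

Next question: how much bonding is there at the saddle point? One convention before I go on: the bond orders are of Wiberg's kind, in the IAO basis and the charges are IAO charges, at B3LYP-D3(BJ)/def2-SVP. In these terms, C4-C9 stands at 6% of its change in bond order at the transition state, and C5-C3 stands at 19% of its change in bond order. Over the pair, the two forming bonds have made 13% of their change in bond order on average. As to the place of the saddle point on the path, the blind forecast that the transition state would be early holds: the transition state is early.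

I check the motion along the reaction coordinate too. The structure has a single imaginary frequency of 174i cm-1. Within that mode, C5-C3 makes up 90% of the stretching of the two forming bonds in the imaginary mode. Charge moves as well: partner A has given up 0.21 e of charge at the transition state.

Only the energies are left. I fix the convention: unless something else is named, an energy here is an electronic energy at ωB97M-V/def2-TZVP on geometries from B3LYP-D3(BJ)/def2-SVP in the gas phase, and a barrier is counted from the complex of the two partners. What does the whole step release? The computed path has a reaction energy of -47.2 kcal/mol in electronic energy between the minima at the two ends of the path at ωB97M-V/def2-TZVP//B3LYP-D3(BJ)/def2-SVP in the gas phase. How high is the climb from the complex? The saddle point gives a barrier of 1.5 kcal/mol in electronic energy above the complex of the two partners at ωB97M-V/def2-TZVP//B3LYP-D3(BJ)/def2-SVP in the gas phase. Set against that height, the blind forecast of 9.0 kcal/mol for the barrier in electronic energy above the complex of the two partners at ωB97M-V/def2-TZVP//B3LYP-D3(BJ)/def2-SVP in the gas phase was 7.5 kcal/mol too high.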